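Study notes, sulfone losing sulfur dioxide. The forecaster could see the structures, the bonds that change, the level and the medium, and it could see no number from the calculation. So start where it started. The reactant `O=[S:7]1(=O)[CH2:1][CH:9]=[C:6](Cl)[CH2:3]1` is a five-membered ring made of S7, C1, C9, C6 and C3. S7 carries two oxygens, a double bond joins C9 and C6, and the chlorine sits on C6. C3 is attached to C6, and C1 is attached to C9. The products are `O=[S:7]=O` and the chlorinated diene `[CH2:1]=[CH:9][C:6](=[CH2:3])Cl`. C1-S7 and C3-S7 break. C1-C9 rises to a double bond, C6-C3 rises to a double bond, and C9-C6 drops to a single bond.

The forecaster reasoned that the step would be the reverse of a cheletropic addition. It expected one concerted motion through a single transition state, with no intermediate. The forecaster judged that this kind of extrusion should need gentle heating, and it inferred the size of the barrier from that. It expected the chlorine to push the barrier up slightly through its inductive pull.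

For the lengths, the forecaster pictured partial radical character developing at C1 and C3. It reasoned that the lone pairs of the chlorine would lend the nascent C6-C3 double bond some stabilisation, and that C1 would have no such neighbour. C3-S7 should then be somewhat longer than C1-S7 at the transition state, though the cyclic geometry should keep the gap small. Both bonds should be substantially but incompletely broken. The forecaster expected a central transition state, about midway between reactant and products.

Now the calculation. Energies need their convention before anything else: energies are given in free energy (low modes after Grimme, 1 atm) at ωB97M-V/def2-TZVP//B3LYP-D3(BJ)/def2-SVP in the gas phase, unless something else is named, and a barrier is counted from the reactant at its lowest located minimum. For the overall step the calculation has a reaction energy in free energy (low modes after Grimme, 1 atm) between the separate, relaxed molecules of the two sides at ωB97M-V/def2-TZVP//B3LYP-D3(BJ)/def2-SVP in the gas phase that comes to -1.1 kcal/mol. The climb to the transition state comes out as a 31.4 kcal/mol barrier in free energy (low modes after Grimme, 1 atm) above the reactant at its lowest located minimum at ωB97M-V/def2-TZVP//B3LYP-D3(BJ)/def2-SVP in the gas phase. The blind forecast of 36.0 kcal/mol for the barrier in free energy (low modes after Grimme, 1 atm) above the reactant at its lowest located minimum at ωB97M-V/def2-TZVP//B3LYP-D3(BJ)/def2-SVP in the gas phase was 4.6 kcal/mol too high.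

Next, the two carbon-sulfur bonds, one at a time. Take the bond at C1, where the optimised structures have C1-S7 at 1.84 Å at the reactant end of the path and C1-S7 at 2.42 Å at the transition state. The forecast of 2.33 Å for C1-S7 was 0.09 Å too short, which counts as a hit. Over at C3, the chlorine side of the ring, the same two structures have C3-S7 at 1.85 Å at the reactant end of the path and C3-S7 at 2.20 Å at the transition state. The forecast of 2.42 Å for C3-S7 was 0.22 Å too long. The guess that C3-S7 would be longer than C1-S7 at the transition state does not hold: C1-S7 is the longer bond.

What does the transition state look like apart from its lengths? A note on terms comes here: by bond order is meant the Wiberg bond order in the IAO basis, by charge the IAO charge, at B3LYP-D3(BJ)/def2-SVP. The carbon chain of the ring shows C1-C9 with a bond order of 1.43 at the transition state, C9-C6 with a bond order of 1.44 and C6-C3 with a bond order of 1.31. Of the two carbon-sulfur bonds, the bond order of C3-S7 at the transition state, 0.41, is larger than that of C1-S7, 0.30.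

Charges go beside their reactant values. Sulfur has S7 with a charge of 1.92 e at the reactant end of the path and S7 with a charge of 1.53 e at the transition state. For the two ring carbons attached to it, the computed values are C1 with a charge of -0.44 e at the reactant end of the path and C1 with a charge of -0.30 e at the transition state, then C3 with a charge of -0.45 e at the reactant end of the path and C3 with a charge of -0.36 e at the transition state.

Last question: the shape of the path and the position of the transition state on it. Along the path the bonds change in one stage. Bond by bond, C1-S7 has made 61% of its change in bond order at the transition state, and C3-S7 has made 46% of its change in bond order. The two breaking bonds have made 53% of their change in bond order on average. The blind forecast that the transition state would be central holds: this is a central transition state.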